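In `C1COC([C:9]2=[CH:7][C@H:4]3O[C@@H:2]2[CH:3]=[CH:6]3)O1>>[CH:6]#[CH:3].C1COC([c:9]2[cH:2]o[cH:4][cH:7]2)O1`, the one substituent stands on C9: a dioxolane ring, attached through its acetal carbon, the carbon between its two oxygens. As drawn, from left to right, this step is a retro-Diels-Alder loss of an alkyne from a 7-oxanorbornadiene to a furan. The dioxolane is a five-membered ring of three carbons and two oxygens, its two methylene carbons bonded to each other, and its acetal carbon bears one hydrogen. All of its bonds are the same on both sides of the reaction as drawn. The reactant's bicycle holds six ring carbons and one bridging oxygen. C9 is one end of the C9-C7 double bond, and C7 bears a hydrogen. C9 is bonded to the bridgehead C2, and C7 to the bridgehead C4. Each bridgehead bears one hydrogen, and the bridging oxygen spans C2 and C4. The second two-carbon bridge is the C6-C3 double bond, with one hydrogen on each of its carbons. The dioxolane ring therefore stands on the bridge that remains in the ring product, next to C2 and C7, and the bridge that departs is unsubstituted. Two bonds break: C2-C3 and C4-C6. C3 and C6 depart as acetylene, in which C6-C3 is a triple bond and each carbon keeps its hydrogen. In the other product, C2-C9 rises to a double bond, C7-C4 rises to a double bond, and C9-C7 drops to a single bond. The new ring is a furan with its oxygen between C2 and C4; C9 bears the dioxolane ring, and C2, C4 and C7 each bear one hydrogen.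
Barriers from the reactant at its lowest located minimum, in electronic energy, in the gas phase, on geometries optimised at B3LYP-D3(BJ)/def2-SVP. The barrier of this step: 38.2 kcal/mol at M06-2X/def2-TZVP; 41.9 kcal/mol at ωB97M-V/def2-TZVP; the move, +3.7 kcal/mol. The 193 steps of its class computed alike show +3.8 kcal/mol in the median for that change, eight of ten between +3.3 kcal/mol and +4.4 kcal/mol: this step lies inside that span. The barrier at M06-2X/def2-TZVP with the class's median added came within 0.6 kcal/mol of the barrier at ωB97M-V/def2-TZVP in eight of ten or more of these steps: allow for as much on a next step of the class. This step's own sum, 42.0 kcal/mol, misses its barrier at ωB97M-V/def2-TZVP by 0.1 kcal/mol: within the allowance; taken as it is, the barrier at M06-2X/def2-TZVP misses that at ωB97M-V/def2-TZVP by 3.7 kcal/mol; this step is itself among the 193 steps counted.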